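What could a forecaster see here, and what could it not? It saw the structures: `CCC(CC)CN1CCn2c(C1)cc(=O)[c:9](c2)[O-:8].[CH3:4][Cl:3]>>C(CN1Cc2n(CC1)c[c:9]([O:8][CH3:4])c(c2)=O)(CC)CC.[Cl-:3]`. It saw the list of bonds that change. It saw no number of the calculation. The drawing shows a halide displacement at carbon by an aryloxide. In the drawing, O8 stands on C9 of the ring and carries the formal negative charge. C4 is the methyl carbon, bonded to Cl3. The bond O8-C4 forms and C4-Cl3 breaks.

What has to be known first is what sort of nucleophile O8 is. The forecaster reasoned that the charge on O8 was shared with the ring and that the neighbouring carbonyl withdrew density further. It reasoned that O8 kept considerable charge nonetheless. The forecaster pictured a backside attack at C4 with chloride leaving opposite. The forecaster reasoned that the partners would first bind through charge, and that losing that binding at the transition state would raise the barrier. It judged that the tighter transition state would add a correction of its own to the free energy.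

And how far should the bonds have changed at that point? The forecaster expected a moderately exergonic step, since a stabilised oxide was displacing chloride. It reasoned that the transition state would be slightly early to central. It expected C4-Cl3 to be stretched, and it expected O8-C4 to stay long, well above its final length.

So how large is the barrier? Both geometries and energies were taken from a neural network potential named OrbMol v2. The zero is the two partners' complex, in gas-phase free energy (low modes after Grimme, 1 atm and 298 K), if nothing else is said. The computation returns a barrier of 15.6 kcal/mol. The blind guess of 17.0 kcal/mol for the barrier lay 1.4 kcal/mol too high. The path was traced from one initial conformer.

Next comes the saddle point itself. GFN2-xTB supplied the Wiberg bond orders and the charges. Has charge moved between the partners? The substrate has given up charge at the transition state, and the chloromethane has taken up charge at the transition state. How far has each bond changed there? The optimised structure shows an O8-C4 bond order of 0.38 in the transition state and a C4-Cl3 bond order of 0.51. The ring side of O8 shows a C9-O8 bond order of 1.34.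

That leaves the distances, and each needs its reference. For the forming bond, the product has O8-C4 measuring 1.42 Å in the path's last minimum, and the saddle point has an O8-C4 distance of 2.02 Å at the saddle point. The forecast of 1.97 Å for O8-C4 turned out 0.05 Å too short. For the breaking bond, the reactant has C4-Cl3 at 1.82 Å at the path's reactant end, and the saddle point has C4-Cl3 of length 2.19 Å at the saddle. The guess of 2.14 Å for C4-Cl3 turned out 0.05 Å too short. The potential aims to copy ωB97M-V/def2-TZVPD.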